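`COC(=O)[C:8](/[CH:7]=[CH:4]/C(=O)N(C)C)=[N+:5]=[N-:9]`

As drawn, C8 carries the ester group and the two diazo nitrogens, N5 and N9. C7 joins C8 to C4 through a trans alkene, and C4 bears the dimethylamide group. The step as drawn is `COC(=O)[C:8](/[CH:7]=[CH:4]/C(=O)N(C)C)=[N+:5]=[N-:9]>>COC(=O)[C:8]1=[CH:7][C@H:4](C(=O)N(C)C)[N:9]=[N:5]1`. C4-N9 forms, C7-C8 rises to a double bond, and C4-C7 and N5-C8 each drop to a single bond. The product is drawn with a five-membered ring holding two adjacent nitrogens.

As drawn, from left to right, this step is a 1,5-electrocyclisation of a vinyldiazo compound to a 3H-pyrazole.

The forecaster reasoned that the ester should make the loss of the diazo group costly. The forecaster expected a further cost at the amide carbon, where conjugation with the alkene would be lost. The forecaster pictured a compact cyclic transition state with good orbital overlap as the offset. For the overall balance, the forecaster reasoned that a new carbon-nitrogen single bond should outweigh the pi delocalisation given up, and it expected the closure to end clearly below the open form.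

To put numbers on the step, what follows is electronic energy at ωB97M-V/def2-TZVP on geometries from B3LYP-D3(BJ)/def2-SVP in the gas phase wherever nothing else is named, with each barrier counted from the reactant at its lowest located minimum. The calculation arrives at a barrier in electronic energy above the reactant at its lowest located minimum at ωB97M-V/def2-TZVP//B3LYP-D3(BJ)/def2-SVP in the gas phase that comes to 28.0 kcal/mol. The blind forecast of 22.0 kcal/mol for the barrier in electronic energy above the reactant at its lowest located minimum at ωB97M-V/def2-TZVP//B3LYP-D3(BJ)/def2-SVP in the gas phase was 6.0 kcal/mol too low.

Zero-point energy enters next, in a barrier in electronic energy with zero-point energy above the reactant at its lowest located minimum at ωB97M-V/def2-TZVP//B3LYP-D3(BJ)/def2-SVP in the gas phase that comes to 26.9 kcal/mol. Enthalpy comes out as a barrier in enthalpy above the reactant at its lowest located minimum at ωB97M-V/def2-TZVP//B3LYP-D3(BJ)/def2-SVP in the gas phase that comes to 26.3 kcal/mol. Going from electronic energy to enthalpy at B3LYP-D3(BJ)/def2-SVP in the gas phase lowers the barrier, counted from the reactant at its lowest located minimum, by 1.7 kcal/mol. Free energy then stands at a barrier in free energy (harmonic, 1 atm) above the reactant at its lowest located minimum at ωB97M-V/def2-TZVP//B3LYP-D3(BJ)/def2-SVP in the gas phase that comes to 28.1 kcal/mol. Going from electronic energy to free energy (harmonic, 1 atm) at B3LYP-D3(BJ)/def2-SVP in the gas phase moves the barrier, counted from the reactant at its lowest located minimum, by 0.2 kcal/mol, which counts as about the same.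

The treatment of low modes after Grimme gives each vibration an entropy between that of a harmonic oscillator and that of a free rotor, closer to the rotor the softer the vibration, while zero-point energy and enthalpy stay harmonic. Under this treatment the calculation has a barrier in free energy (low modes after Grimme, 1 atm) above the reactant at its lowest located minimum at ωB97M-V/def2-TZVP//B3LYP-D3(BJ)/def2-SVP in the gas phase that comes to 27.7 kcal/mol. The change of standard state yields a barrier in free energy (harmonic, 1 M) above the reactant at its lowest located minimum at ωB97M-V/def2-TZVP//B3LYP-D3(BJ)/def2-SVP in the gas phase that comes to 28.1 kcal/mol in the harmonic treatment. With the low modes treated after Grimme, that standard state yields a barrier in free energy (low modes after Grimme, 1 M) above the reactant at its lowest located minimum at ωB97M-V/def2-TZVP//B3LYP-D3(BJ)/def2-SVP in the gas phase that comes to 27.7 kcal/mol.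

The minimum at the reactant end of the path is a starting point of its own. Counting from it, the optimised path has a barrier in electronic energy above the minimum at the reactant end of the path at ωB97M-V/def2-TZVP//B3LYP-D3(BJ)/def2-SVP in the gas phase that comes to 27.3 kcal/mol.

Where does the step lead? The path ends at a reaction energy of -2.9 kcal/mol in electronic energy between the minima at the two ends of the path at ωB97M-V/def2-TZVP//B3LYP-D3(BJ)/def2-SVP in the gas phase. The geometry level has a reaction energy of 5.0 kcal/mol in electronic energy between the minima at the two ends of the path at B3LYP-D3(BJ)/def2-SVP in the gas phase. The relaxed molecules show a reaction energy of -2.2 kcal/mol in electronic energy between the separate, relaxed molecules of the two sides at ωB97M-V/def2-TZVP//B3LYP-D3(BJ)/def2-SVP in the gas phase. The blind forecast of -18.0 kcal/mol for the reaction energy in electronic energy between the separate, relaxed molecules of the two sides at ωB97M-V/def2-TZVP//B3LYP-D3(BJ)/def2-SVP in the gas phase was 15.8 kcal/mol too low.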